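What could the forecaster see, and what not? The forecaster reasoned from the drawn structures, the bonds that were to change, the level and the medium, and it reasoned with no number of the calculation in hand. The step runs from left to right as follows: `C/[CH:3]=[CH:4]/[CH:9]=[CH:8]\[CH:10]=[CH:2]/[CH3:7]>>C[CH2:3]/[CH:4]=[CH:9]\[CH:8]=[CH:10]/[CH:2]=[CH2:7]`.

What do the structures show at a glance? On the left stands an open chain of eight carbon atoms with a methyl group at each end and three double bonds alternating with single bonds. H7 is one of the three hydrogens on C7, the methyl carbon at one end. C3 is the carbon at the far end of the three double bonds, and the atoms between them run C2, C10, C8, C9, C4. H7-C7 breaks and H7-C3 forms. Along the chain the drawn bonds swap: C7-C2, C10-C8 and C9-C4 each rise to a double bond, while C2-C10, C8-C9 and C4-C3 each drop to a single bond. The right side has a methylene end at C7 and an ethyl group at C3.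

The step drawn here, read from left to right, is a [1,7]-sigmatropic hydrogen shift.

What should the transition state look like? The forecaster reasoned that H7 would pass between two carbons of similar character. It concluded that the transition state should be nearly symmetric and central. Both bonds to H7 should be stretched well beyond a normal carbon-hydrogen bond. The forecaster expected the forming H7-C3 to be a little longer than the breaking H7-C7.

What height should the barrier have? The forecaster reasoned that the reactant must first fold into a helical form from its extended minimum. It thought the chain long enough to reach that twisted shape. It expected the folding and the helical arrangement to add to the barrier, and it reasoned that this cost would count from the most stable reactant.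

How high does the barrier stand? What follows is electronic energy at ωB97M-V/def2-TZVP on geometries from B3LYP-D3(BJ)/def2-SVP in the gas phase, with each barrier counted from the reactant at its lowest located minimum, wherever nothing else is named. The calculation gives a 30.2 kcal/mol barrier at ωB97M-V/def2-TZVP//B3LYP-D3(BJ)/def2-SVP in the gas phase, in electronic energy, above the reactant at its lowest located minimum. The blind forecast of 27.0 kcal/mol for the barrier in electronic energy above the reactant at its lowest located minimum at ωB97M-V/def2-TZVP//B3LYP-D3(BJ)/def2-SVP in the gas phase turned out 3.2 kcal/mol too low. The step as a whole comes with a reaction energy of 3.2 kcal/mol at ωB97M-V/def2-TZVP//B3LYP-D3(BJ)/def2-SVP in the gas phase, in electronic energy, between the reactant and the product, each at its lowest located minimum.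

How far are the two bonds to H7 stretched at the transition state? The breaking bond begins the path with an H7-C7 distance of 1.11 Å at the reactant end of the path, and the optimised structure has an H7-C7 distance of 1.39 Å at the transition state. The forecast of 1.41 Å for H7-C7 turned out 0.02 Å too long, which counts as a hit. The forming bond closes the path with an H7-C3 distance of 1.11 Å at the product end of the path, and the optimised structure has an H7-C3 distance of 1.35 Å at the transition state. The forecast of 1.44 Å for H7-C3 turned out 0.09 Å too long, which counts as a hit. H7-C3 at the transition state, 1.35 Å, is shorter than H7-C7, 1.39 Å.

How far has each bond come at the transition state? The bond orders are of Wiberg's kind, in the IAO basis and the charges are IAO charges, at B3LYP-D3(BJ)/def2-SVP. The transition state carries H7-C3 with a bond order of 0.46 at the transition state and H7-C7 with a bond order of 0.44. The chain bonds come in two sets of three. One set holds C7-C2 with a bond order of 1.38, C10-C8 with a bond order of 1.43 and C9-C4 with a bond order of 1.47. The other set holds C2-C10 with a bond order of 1.44, C8-C9 with a bond order of 1.40 and C4-C3 with a bond order of 1.33. H7-C3 has covered 50% of the way to its product bond order, and H7-C7 has covered 54% of the way to its product bond order. The two forming and breaking bonds have made 52% of their change in bond order on average. H7-C7 and H7-C3 are about equally far along at the transition state, with a synchronicity of 0.97 at the transition state. The path has a single stage. The blind forecast that the transition state would be central holds: this is a central transition state.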